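Take the step `CCC[C:7]#[N+:1][CH-:6]/[C:2](C(F)(F)F)=[N:4]/C>>CCC[c:7]1[n:1][cH:6][c:2](C(F)(F)F)[n:4]1C`: the one bond that has to be made is C7-N4, and no bond is drawn as breaking. The step drawn here, read from left to right, is a ring closure of a C-imidoyl nitrile ylide to an imidazole.

The chain in the reactant reads C7, N1, C6, C2, N4, so joining its two ends closes a ring. The ring of the product, as drawn, has five members. Three further bonds inside that chain have to be rewritten. C7-N1 is drawn triple on the left and double in a localised drawing of the ring. In that same drawing, C6-C2 rises to a double bond and C2-N4 drops to a single bond. The formal plus on N1 and the formal minus on C6 are both gone on the right.

The atoms at the new bond carry substituents: C7 has the propyl chain and N4 has the methyl group. The trifluoromethyl group stands on C2, next to N4, and C6 keeps its hydrogen.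

What has to be known? How far apart do the two ends stand at the saddle point? The optimised structure has C7-N4 measuring 2.66 Å at the transition state, against C7-N4 measuring 1.37 Å at the product end of the path.

Distance alone leaves open how much bonding exists there. The bond orders are of Wiberg's kind, in the IAO basis and the charges are IAO charges, at B3LYP-D3(BJ)/def2-SVP. On that measure, C7-N4 has covered 7% of the way to its product bond order at the transition state, and the saddle point has C7-N4 with a bond order of 0.18.

What of the three rewritten bonds at that same point? The calculation has C7-N1 with a bond order of 2.15, C2-N4 with a bond order of 1.69 and C6-C2 with a bond order of 1.18.

Has charge moved at the two ends of the new bond on the way there? One end has 0.06 e on C7 at the reactant end of the path and 0.11 e on C7 at the transition state. The other end has -0.30 e on N4 at the reactant end of the path and -0.32 e on N4 at the transition state.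

Where, then, does the saddle point lie between the two ends of the step? In the calculation, the transition state is early.

Two questions remain: how high is the climb, and where does the step end? Unless the sentence names something else, read every energy as electronic energy at ωB97M-V/def2-TZVP on geometries from B3LYP-D3(BJ)/def2-SVP in the gas phase and every barrier as measured from the reactant at its lowest located minimum. The climb comes out as a barrier of 0.6 kcal/mol in electronic energy above the reactant at its lowest located minimum at ωB97M-V/def2-TZVP//B3LYP-D3(BJ)/def2-SVP in the gas phase. The step ends with a reaction energy of -69.8 kcal/mol in electronic energy between the reactant and the product, each at its lowest located minimum at ωB97M-V/def2-TZVP//B3LYP-D3(BJ)/def2-SVP in the gas phase.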